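What sits on the reacting atoms, as drawn in `COC(=O)[CH:1]=[N+:3]=[N-:4].Fc1ccccc1C[C:9]#[CH:6]>>COC(=O)[C@H:1]1[N:3]=[N:4][CH:6]=[C:9]1Cc1ccccc1F`? C1 carries the ester group and one hydrogen, and it is bonded to N3, with N4 at the end of the chain. In the other partner, C6 is the terminal alkyne carbon with its hydrogen, and C9 carries a methylene group linked to a fluorophenyl ring. As drawn, from left to right, this step is a 1,3-dipolar cycloaddition of a diazo compound to an alkyne. Which bonds have to change? Two bonds form, C1-C9 and N4-C6, and the product has a five-membered ring. C1-N3 drops to a single bond. C9-C6, a triple bond in the alkyne, stands as a double bond in the product.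

What height should one look for? The forecaster judged the alkyne a plain terminal one, activated only weakly by its arm. It reasoned that the ester group would lower the accepting orbital of the diazo compound. The forecaster guessed the barrier from similar pairs of ester-bearing diazo compounds and unactivated terminal alkynes. The forecaster reasoned that a carbon-carbon pi bond and the diazo unit would give way to two new sigma bonds in an unsaturated ring. That exchange should be strongly exothermic.

What has to be known first is how high the saddle point stands, and in which kind of energy. The level is ωB97M-V/def2-TZVP//B3LYP-D3(BJ)/def2-SVP in the gas phase, the energies are given in electronic energy and a barrier is counted from the complex of the two partners, unless something else is named. On that footing, the calculation finds a 26.0 kcal/mol barrier at ωB97M-V/def2-TZVP//B3LYP-D3(BJ)/def2-SVP in the gas phase, in electronic energy, above the complex of the two partners. The blind forecast of 17.0 kcal/mol for the barrier in electronic energy above the complex of the two partners at ωB97M-V/def2-TZVP//B3LYP-D3(BJ)/def2-SVP in the gas phase came out 9.0 kcal/mol too low.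

But is a bare electronic energy the number to quote? Adding the zero-point energy brings a 26.2 kcal/mol barrier at ωB97M-V/def2-TZVP//B3LYP-D3(BJ)/def2-SVP in the gas phase, in electronic energy with zero-point energy, above the complex of the two partners. Enthalpy comes next, with a 25.2 kcal/mol barrier at ωB97M-V/def2-TZVP//B3LYP-D3(BJ)/def2-SVP in the gas phase, in enthalpy, above the complex of the two partners. The harmonic treatment of free energy then yields a 28.3 kcal/mol barrier at ωB97M-V/def2-TZVP//B3LYP-D3(BJ)/def2-SVP in the gas phase, in free energy (harmonic, 1 atm), above the complex of the two partners. What of the low modes? Treated differently, they give a 27.5 kcal/mol barrier at ωB97M-V/def2-TZVP//B3LYP-D3(BJ)/def2-SVP in the gas phase, in free energy (low modes after Grimme, 1 atm), above the complex of the two partners. One choice remains open. The standard state of a free energy for dissolved species is the reference concentration of a mole per litre at which every species is counted. On that reference the two free energies stand as a 28.3 kcal/mol barrier at ωB97M-V/def2-TZVP//B3LYP-D3(BJ)/def2-SVP in the gas phase, in free energy (harmonic, 1 M), above the complex of the two partners and a 27.5 kcal/mol barrier at ωB97M-V/def2-TZVP//B3LYP-D3(BJ)/def2-SVP in the gas phase, in free energy (low modes after Grimme, 1 M), above the complex of the two partners.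

Does the answer depend on the method applied to the same structures? With the saddle point and the minima on both sides kept as optimised at B3LYP-D3(BJ)/def2-SVP, the barrier in electronic energy above the complex of the two partners in the gas phase comes to 23.9 kcal/mol at B3LYP-D3(BJ)/def2-SVP, 25.0 kcal/mol at B3LYP-D3(BJ)/def2-TZVP, 25.4 kcal/mol at M06-2X/6-31G(d), 26.4 kcal/mol at ωB97X-D/def2-SVP and 26.0 kcal/mol at ωB97M-V/def2-TZVP. With the functional kept, from B3LYP-D3(BJ)/def2-SVP to B3LYP-D3(BJ)/def2-TZVP//B3LYP-D3(BJ)/def2-SVP the barrier, counted from the complex of the two partners, rises by 1.1 kcal/mol; both barriers are in electronic energy in the gas phase. With functional and basis set both changed, from B3LYP-D3(BJ)/def2-SVP to M06-2X/6-31G(d)//B3LYP-D3(BJ)/def2-SVP the barrier, counted from the complex of the two partners, rises by 1.5 kcal/mol; both barriers are in electronic energy in the gas phase. With the basis set kept, from B3LYP-D3(BJ)/def2-SVP to ωB97X-D/def2-SVP//B3LYP-D3(BJ)/def2-SVP the barrier, counted from the complex of the two partners, rises by 2.5 kcal/mol; both barriers are in electronic energy in the gas phase.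

And what does a surrounding medium do to the climb? Taking acetonitrile, the barrier, counted from the complex of the two partners, moves by 0.7 kcal/mol on the way from the gas phase into a conductor-like polarizable continuum model of acetonitrile, at B3LYP-D3(BJ)/def2-SVP, in electronic energy: the two values count as about the same. In its second model, the barrier, counted from the complex of the two partners, moves by 0.5 kcal/mol on the way from the gas phase into the SMD (solvation model based on density) continuum model of acetonitrile, at B3LYP-D3(BJ)/def2-SVP, in electronic energy: the two values count as about the same. Taking toluene, the barrier, counted from the complex of the two partners, moves by 0.4 kcal/mol on the way from the gas phase into a conductor-like polarizable continuum model of toluene, at B3LYP-D3(BJ)/def2-SVP, in electronic energy: the two values count as about the same. In its second model, the barrier, counted from the complex of the two partners, moves by 0.2 kcal/mol on the way from the gas phase into the SMD (solvation model based on density) continuum model of toluene, at B3LYP-D3(BJ)/def2-SVP, in electronic energy: the two values count as about the same.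

Where does the step lead? The path ends with a reaction energy of -41.9 kcal/mol at ωB97M-V/def2-TZVP//B3LYP-D3(BJ)/def2-SVP in the gas phase, in electronic energy, between the minima at the two ends of the path. The geometry's own level has a reaction energy of -38.0 kcal/mol at B3LYP-D3(BJ)/def2-SVP in the gas phase, in electronic energy, between the minima at the two ends of the path. The blind forecast of -32.0 kcal/mol for the reaction energy in electronic energy between the minima at the two ends of the path at ωB97M-V/def2-TZVP//B3LYP-D3(BJ)/def2-SVP in the gas phase came out 9.9 kcal/mol too high.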